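Question: for the loss of methane from `N[C:8](N)([NH:3]O)[CH3:7]`, how high is the barrier, how long are the breaking bonds at the saddle point, and what does the transition state look like?

The forecaster thought at once of a four-centre elimination. In the drawn structures H3 sits on N3, and the methyl carbon C7 sits on C8, which also bears two amino groups. On the product side, `N[C:8](N)=[N:3]O` and `[CH4:7]`, C7-H3 forms, N3-H3 breaks, C8-C7 breaks, and C8-N3 rises to a double bond. The whole change is `N[C:8](N)([NH:3]O)[CH3:7]>>N[C:8](N)=[N:3]O.[CH4:7]`.

The forecaster reasoned that eliminations through so small a ring generally come with high barriers. It reasoned that a carbon-carbon bond has to break while a hydrogen is handed to a carbon that has no lone pair to receive it. The forecaster argued that the two amino groups should help, because C8 would take on cationic character that three nitrogen atoms could stabilise. The forecaster pictured the transition state as something like an ion pair, with a methyl group that would be largely detached and would pick up an acidic proton from N3. It thought that the hydroxyl group on N3 would make H3 somewhat easier to give up. The forecaster also expected a stable product, and it concluded that both effects should bring the barrier down from the usual range. For the geometry it expected a strongly stretched C8-C7 bond, since it thought that the heterolysis of this bond should carry the process. The N3-H3 bond was expected to be only moderately stretched. On the position the forecaster judged the evidence mixed, and it concluded from the expected release of energy and the largely intact N3-H3 bond that the transition state should be early.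

The RGD1 data set gives the saddle point and the energies: electronic energies at B3LYP-D3/TZVP in the gas phase, each side as the set optimised it, each molecule on its own. Ours, on the set's geometries, are the bond orders (Wiberg, IAO basis) and the IAO charges, at B3LYP-D3(BJ)/def2-SVP. The set assigned the saddle point to this reaction with a trained classifier, and it reports no path followed from it at a DFT level.

The reacting atoms form a ring of four atoms at the saddle point. In the optimised structure the carbon-carbon distance comes out as C8-C7 at 2.65 Å at the transition state. The forecast of 2.25 Å for C8-C7 came out 0.40 Å too short. The bond to the hydrogen is found with N3-H3 at 1.08 Å. On that length, the forecast of 1.20 Å for N3-H3 came out 0.12 Å too long, which counts as a hit. The new contact stands with C7-H3 at 1.95 Å.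

Now the bond orders. The computed values are a bond order of 0.14 for C8-C7, a bond order of 0.67 for N3-H3 and a bond order of 0.18 for C7-H3. As shares of the whole change: C8-C7 has made 86% of its change in bond order, and N3-H3 has made 26% of its change in bond order. C7-H3 has made 18% of its change in bond order. On average the three forming and breaking bonds stand at 44% of their change in bond order. As to the position, the blind forecast that the transition state would be early does not hold: this is a central transition state.

The energies remain. The calculation finds a -4.6 kcal/mol reaction energy. For the back reaction there is a reverse barrier above the separate products that comes to 79.6 kcal/mol. The forward step has a 75.0 kcal/mol barrier above the reactant. The blind forecast of 68.0 kcal/mol for the barrier came out 7.0 kcal/mol too low.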